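`C/C(c1ccccn1)=[C:7]1\[CH2:6][C:3](=O)[O:5]1`

C6-C3 and O5-C7 are the two bonds that have to break in `C/C(c1ccccn1)=[C:7]1\[CH2:6][C:3](=O)[O:5]1>>CC(c1ccccn1)=[C:7]=[CH2:6].O=[C:3]=[O:5]`. The step drawn here, read from left to right, is a loss of carbon dioxide from a 4-alkylidene beta-lactone to an allene.

The reactant `C/C(=[C:7]1\[CH2:6][C:3](=O)[O:5]1)c1ccccn1` is built on a four-membered ring of three carbons and one oxygen, a cyclic ester with an exocyclic carbon-carbon double bond on one ring carbon. C7 is bonded to O5 and C6, and its double bond joins it to a carbon that bears a methyl group and a pyridine ring, attached through the ring carbon next to the nitrogen. C6 is a methylene carbon lying between C7 and C3. C3 is the carbonyl carbon of the ester: it holds a doubly bonded oxygen and is joined to O5 by a single bond. O5 has C3 and C7 as its two partners. On the product side stand two molecules. The allene `[CH2:6]=[C:7]=C(C)c1ccccn1` has C6 as its methylene end, C7 as its middle carbon, and the carbon with the methyl group and the pyridine ring at its other end. Carbon dioxide `O=[C:3]=[O:5]` consists of C3, O5 and the carbonyl oxygen. The new double bonds lie between atoms already joined in the reactant: C6-C7 rises to a double bond, and C3-O5 rises to a double bond.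

One set of geometries, optimised at B3LYP-D3(BJ)/def2-SVP, serves both levels; all energies are electronic energies in the gas phase; reaction energies are differences between the separate, relaxed molecules of the two sides. This step's reaction energy reads -0.6 kcal/mol at M06-2X/def2-TZVP and 0.8 kcal/mol at ωB97M-V/def2-TZVP; the shift is +1.4 kcal/mol; so the reaction energy changes sign with the level. Among the 60 steps counted for this class, shifts run from +1.3 kcal/mol to +2.1 kcal/mol in eight cases of ten, with a median of +1.5 kcal/mol; this step, one of those counted, lies inside that span. With a further step of this class in hand, add 1.5 kcal/mol to the value at M06-2X/def2-TZVP, and the result estimates its reaction energy at ωB97M-V/def2-TZVP; the margin is 0.6 kcal/mol, that span's farthest reach from its median; the margin tells how well the one level can stand in for the other in this class, not how accurate either is. Applied to this step, the rule turns -0.6 kcal/mol into 0.9 kcal/mol (plus 1.5 kcal/mol); the calculation at ωB97M-V/def2-TZVP has 0.8 kcal/mol, 0.1 kcal/mol away, inside the margin.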